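Question: trace the reaction `COC(OC)[C:7]#[N+:6][S-:9].FC(F)(F)[C:3]#[CH:1]>>COC(OC)[c:7]1[n:6][s:9][cH:1][c:3]1C(F)(F)F` along its path from the reactant end to the product end, and say where its transition state lies, how high it stands and how the two new bonds relate to each other.

Answer: the reactant end holds two separate molecules. The first is `COC(OC)[C:7]#[N+:6][S-:9]`. Its chain runs from S9 through N6 to C7: S9 carries the formal negative charge, N6 carries the formal positive charge, and N6 and C7 share a triple bond. C7 is also bonded to a carbon that bears two methoxy groups and one hydrogen. The second molecule is `FC(F)(F)[C:3]#[CH:1]`, in which C3 and C1 share a triple bond. C3 carries the trifluoromethyl group and C1 carries the terminal hydrogen.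

The step drawn here, read from left to right, is a 1,3-dipolar cycloaddition of a nitrile sulfide to an alkyne.

Comparing the two sides of the arrow, two bonds form: C7-C3 and S9-C1. C7-N6 and C3-C1 are drawn triple on the left and stand as ring bonds on the right. The drawn product holds a five-membered ring of three carbons, one nitrogen and one sulfur. In that ring N6 sits between C7 and S9, and the two new bonds close it. The trifluoromethyl group stays on C3, beside C7, and the carbon with the two methoxy groups stays on C7. C1 keeps its hydrogen and is joined to S9 on the right.

For the numbers that come next, barriers are counted from the complex of the two partners; unless something else is named they are given in electronic energy, in the gas phase, at B3LYP-D3(BJ)/def2-SVP. Bond orders are Wiberg bond orders in the IAO basis.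

Where on the path does the transition state lie? The transition state comes at 25% of the stretch of the path in which the bonds change. Judged by how far the bond changes have come, the transition state is early. How many stages does the path have? The path has a single stage. How high is the transition state? The calculation finds a barrier of 9.8 kcal/mol in electronic energy above the complex of the two partners at B3LYP-D3(BJ)/def2-SVP in the gas phase. Beside it stands a barrier of 12.5 kcal/mol in electronic energy above the complex of the two partners at ωB97M-V/def2-TZVP//B3LYP-D3(BJ)/def2-SVP in the gas phase.

Do C7-C3 and S9-C1 change together or one after the other? At the transition state, S9-C1 and C7-C3 are about equally far along.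

The atoms to read next are C7 and C3 on one side of the forming ring, S9 and C1 on the other. 51% into the stretch of the path in which the bonds change, the electronic energy at B3LYP-D3(BJ)/def2-SVP in the gas phase stands at 2.7 kcal/mol below the complex of the two partners; C7-C3 is 2.00 Å long (bond order 0.63), S9-C1 is 2.44 Å long (0.63). C7-C3 and S9-C1 are again the bonds to read. 98% into that stretch the energy stands at -65.7 kcal/mol; C7-C3 is 1.50 Å long (bond order 1.15), S9-C1 is 1.84 Å long (1.15). At 98% of that stretch the path is not yet at its end: the energy there lies 15.2 kcal/mol above the minimum at the product end of the path. The step shows a reaction energy of -80.9 kcal/mol in electronic energy between the minima at the two ends of the path at B3LYP-D3(BJ)/def2-SVP in the gas phase.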